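`Fc1cc(F)cc(-c2cc[c:1]([N+:6]#[C-:8])cc2)c1`

Two bonds are at stake, and nothing else may be taken on trust: C1-C8 forms and C1-N6 breaks. The reaction as drawn is `Fc1cc(F)cc(-c2cc[c:1]([N+:6]#[C-:8])cc2)c1>>Fc1cc(F)cc(-c2cc[c:1]([C:8]#[N:6])cc2)c1`. As drawn, from left to right, this step is a rearrangement of an isocyanide to a nitrile.

What do the drawings themselves say? C1 is a carbon of a benzene ring. The opposite position of that ring carries a second benzene ring, and this second ring has two fluorine atoms, each meta to the link between the rings. On the left, C1 is bonded to N6, which carries a formal positive charge, and N6 is joined by a triple bond to C8, which carries a formal negative charge. On the right, C1 is bonded to C8, C8 is joined by a triple bond to N6, and the formal charges are gone. The two atoms stay linked in both drawings. The atom attached to C1 is what differs.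

That is all the drawings can tell, and they leave plenty open. Is there one stage on the way from left to right, or several? Do the two bonds change together, or one after the other? Where on the path does the transition state lie? How high is the barrier, and does a second level of theory give the same height? And where does the right-hand end lie in energy relative to the left-hand end?

Every answer needs its terms stated. Here the level is B3LYP-D3(BJ)/def2-SVP in the gas phase and the energies are given in electronic energy, unless something else is named; a barrier is counted from the minimum at the reactant end of the path. Likewise, by bond order is meant the Wiberg bond order in the IAO basis, by charge the IAO charge.

The shape of the path comes next: the path has a single stage. Now for the atoms. The place to look is C1, with its two partners N6 and C8, and at the distance and bond order of each link to C1. At 4% of the stretch of the path in which the bonds change the electronic energy at B3LYP-D3(BJ)/def2-SVP in the gas phase is 20.5 kcal/mol above the minimum at the reactant end of the path, with C1-C8 at 2.26 Å (bond order 0.06), C1-N6 at 1.43 Å (0.96).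

Do the two bonds change together, or one after the other? One yardstick has to serve for both: the place on the path at which each bond reaches the midpoint of its change. C1-C8 is half changed at 53% of the stretch of the path in which the bonds change, and C1-N6 is half changed at 57% of that stretch.

Next comes the top of the climb. Where on the path does it lie? The transition state comes at 63% of that stretch. Judged by how far the bond changes have come, the transition state is late. How high is that top, and what does a second level of theory say about it? The calculation finds a barrier of 42.1 kcal/mol in electronic energy above the minimum at the reactant end of the path at B3LYP-D3(BJ)/def2-SVP in the gas phase. The second level gives a barrier of 37.2 kcal/mol in electronic energy above the minimum at the reactant end of the path at ωB97M-V/def2-TZVP//B3LYP-D3(BJ)/def2-SVP in the gas phase.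

Now the other side of the top. What is left of the link from C1 to N6, and what has become of the link from C1 to C8? At 97% of the stretch of the path in which the bonds change the electronic energy at B3LYP-D3(BJ)/def2-SVP in the gas phase is 22.3 kcal/mol above the minimum at the reactant end of the path, with C1-C8 at 1.48 Å (bond order 0.99), C1-N6 at 2.20 Å (0.06). At 97% of that stretch the path is not yet at its end: the energy there lies 41.5 kcal/mol above the minimum at the product end of the path. The step has a reaction energy of -19.2 kcal/mol in electronic energy between the minima at the two ends of the path at B3LYP-D3(BJ)/def2-SVP in the gas phase.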